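The bonds that have to be made or changed in `C[C:8]#[N+:1][CH-:6][C:7](CC#N)=[CH2:3]>>C[C:8]1=[N:1][CH:6]=[C:7](CC#N)[CH2:3]1` are C8-C3, C8-N1, C7-C3 and C6-C7. As drawn, from left to right, this step is a 1,5-electrocyclisation of a C-vinyl nitrile ylide.

Take the left side as a chemist would draw it. The reactant `[CH2:3]=[C:7]([CH-:6][N+:1]#[C:8]C)CC#N` is one open chain, and the atoms in play run in the order C8, N1, C6, C7, C3. C8 stands at one end of that run and carries a methyl group. It is joined to N1 by a triple bond, and N1 bears the formal positive charge. C6 carries one hydrogen and the formal negative charge, and it has single bonds to N1 and to C7. C7 is the branch point: it carries the cyanomethyl side chain, and the cyano group at the tip of that chain lies outside the run of reacting atoms. C3 is a methylene end with two hydrogens, joined to C7 by a double bond. C8 and C3, the two ends of the run, have no bond to each other in the reactant.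

Now read across to the right side. C8-C3 forms, and it is the one new link between atoms; no bond breaks outright. C8-N1 goes from a triple to a double bond. C7-C3 drops to a single bond, and C6-C7 rises to a double bond. C6-N1 is drawn as a single bond on both sides. The methyl group, the hydrogen on C6 and the cyanomethyl side chain stay on their atoms.

What is new in the product `C[C:8]1=[N:1][CH:6]=[C:7](CC#N)[CH2:3]1` is a five-membered ring made of C8, N1, C6, C7 and C3, with no formal charges anywhere, and with C3 as a ring methylene.

In this class one molecule passes through the saddle point; level, geometries and harmonic frequencies: B3LYP-D3(BJ)/def2-SVP; an ideal gas, 298.15 K, 1 atm; barriers count from the reactant at its lowest located minimum. From electronic to Gibbs free energy a barrier adds three changes: zero-point energy, thermal enthalpy, and entropy times minus the temperature. The barrier goes from 13.8 kcal/mol in electronic energy to 14.0 kcal/mol in free energy: by +0.2 kcal/mol. The entropy term alone comes to +1.2 kcal/mol: a single molecule keeps its translation and nearly all its rotation on the way to the saddle point. 66 reactions of the class are counted: their median correction is +0.7 kcal/mol, and four of five run from -0.2 kcal/mol to +1.0 kcal/mol; here it lies inside that range. For a further reaction of the class: its electronic barrier plus 0.7 kcal/mol, margin 0.9 kcal/mol: enough in at least four of five counted reactions. This reaction's own sum, 14.5 kcal/mol, misses the computed 14.0 kcal/mol by 0.5 kcal/mol: inside the margin.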